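`CN=[C:7]=[N:9]C.COc1ccc([C:8](=[O:6])[OH:2])cc1`

Two small groups flank the reacting carbon of the first molecule. C7 stands between two nitrogens, with a double bond to N9 and another to the second nitrogen, and each nitrogen carries a methyl group. In the second molecule, C8 carries a benzene ring with a methoxy group para to it. C8 also bears O6 by a double bond and O2 by a single bond, and H2 is bonded to O2.

The step is drawn as `CN=[C:7]=[N:9]C.COc1ccc([C:8](=[O:6])[OH:2])cc1>>C/N=[C:7](/[NH:9]C)[O:6][C:8](c1ccc(OC)cc1)=[O:2]`. Reading across the arrow, O2-H2 breaks, N9-H2 forms and C7-O6 forms. C8-O2 rises to a double bond. O6-C8 drops to a single bond. N9-C7 drops to a single bond. On the right, N9 carries the former H2 and its methyl group, and O6 links C7 to C8.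

The step drawn here, read from left to right, is an addition of a carboxylic acid to a carbodiimide over a ring of six, giving the O-acylisourea.

The saddle point and the minima on both sides were optimised at B3LYP-D3(BJ)/def2-SVP, and every other level here is a single point on those geometries. How high is this saddle point, counted from each of two starting points? And how far do the numbers differ from level to level?

Begin with the level of the geometries. Here energies are given in electronic energy at B3LYP-D3(BJ)/def2-SVP in the gas phase, unless something else is named, and a barrier is counted from the separated molecules. For this saddle point the calculation finds a barrier in electronic energy above the separated molecules at B3LYP-D3(BJ)/def2-SVP in the gas phase that comes to 0.9 kcal/mol. The two molecules can also meet and form a complex, and from there the path has a barrier in electronic energy above the complex of the two partners at B3LYP-D3(BJ)/def2-SVP in the gas phase that comes to 15.0 kcal/mol. Counted from the complex of the two partners the barrier in electronic energy at B3LYP-D3(BJ)/def2-SVP in the gas phase is 14.1 kcal/mol higher than counted from the separated molecules. The depth of the complex is no sharp number here: in a double-zeta basis close partners borrow each other's basis functions, and that lowers both the complex and the transition state by a few kcal/mol against the separated molecules.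

What does a second functional give with the basis set unchanged? That level is PBE0-D3(BJ)/def2-SVP. Its single points yield a barrier in electronic energy above the separated molecules at PBE0-D3(BJ)/def2-SVP//B3LYP-D3(BJ)/def2-SVP in the gas phase that comes to 0.0 kcal/mol. The same single points, taken from the complex, yield a barrier in electronic energy above the complex of the two partners at PBE0-D3(BJ)/def2-SVP//B3LYP-D3(BJ)/def2-SVP in the gas phase that comes to 13.8 kcal/mol.

What happens when the basis set changes as well? The next level is PBE0-D3(BJ)/def2-TZVP. Its single points come out with a barrier in electronic energy above the separated molecules at PBE0-D3(BJ)/def2-TZVP//B3LYP-D3(BJ)/def2-SVP in the gas phase that comes to 4.9 kcal/mol.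

What about the two ends of the step, the carbodiimide and the acid on one side and the product on the other? Take the levels in the same order. The level of the geometries comes first, with a -21.4 kcal/mol reaction energy in electronic energy between the separate, relaxed molecules of the two sides at B3LYP-D3(BJ)/def2-SVP in the gas phase. Next comes a -24.8 kcal/mol reaction energy in electronic energy between the separate, relaxed molecules of the two sides at PBE0-D3(BJ)/def2-SVP//B3LYP-D3(BJ)/def2-SVP in the gas phase. Then comes a -19.5 kcal/mol reaction energy in electronic energy between the separate, relaxed molecules of the two sides at PBE0-D3(BJ)/def2-TZVP//B3LYP-D3(BJ)/def2-SVP in the gas phase.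

One question remains for the saddle point: how large is the shift at each single-point level, measured against the level of the geometries? For the level that keeps the basis set, set against B3LYP-D3(BJ)/def2-SVP, PBE0-D3(BJ)/def2-SVP//B3LYP-D3(BJ)/def2-SVP moves the barrier, counted from the separated molecules, by 0.9 kcal/mol, which counts as about the same, both in electronic energy in the gas phase. Then, for the level with the other basis set, set against B3LYP-D3(BJ)/def2-SVP, PBE0-D3(BJ)/def2-TZVP//B3LYP-D3(BJ)/def2-SVP raises the barrier, counted from the separated molecules, by 4.0 kcal/mol, both in electronic energy in the gas phase.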